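`[CoH:3]<-1(<-[CH:4](=[CH2:5]1)[C@@H]1OC(c2ccc(OC)cc2)=N[C@H]1CO)(<-[C-]#[O+])(<-[C-:2]#[O+])<-[P:1](C)(C)C`

The five-membered ring with its oxygen and nitrogen, its methoxyphenyl group and its hydroxymethyl group come through this step untouched, and that is where the answer to your question on what moves begins. The atoms that do move sit around cobalt, and the ring hangs from C4: `[CoH:3]<-1(<-[CH:4](=[CH2:5]1)[C@@H]1OC(c2ccc(OC)cc2)=N[C@H]1CO)(<-[C-]#[O+])(<-[C-:2]#[O+])<-[P:1](C)(C)C>>[Co:3](<-[C-:2]#[O+])(<-[C-]#[O+])(<-[P:1](C)(C)C)[CH2:5][CH2:4][C@H]1[C@@H](N=C(O1)c1ccc(OC)cc1)CO`

The step is a hydride shift from cobalt to the inner carbon of a bound alkene. Arrows mark atoms through which ligands lend electrons to the metal, and neighbouring carbons with arrows are held side-on as one unit. A neural network potential named OrbMol v2 produced both energies and geometries; OrbMol v2 approximates ωB97M-V/def2-TZVPD, and a small network trained at that level on like steps corrected geometries and energies alike. At the start Co3 carries trimethylphosphine and two carbon monoxide ligands, and H3 and the alkene C4-C5 sit on the same metal. The phosphine holds on through P1, and each carbon monoxide through its carbon, one of them labelled C2. The alkene starts lined up with the bond from Co3 to H3. At the start P1 stands opposite H3 on Co3, and at the end it still stands opposite H3. What changes, then? C4-H3 forms while Co3-H3 and Co3-C4 turn into an agostic contact. In the drawn end, C5 is bonded to Co3 and to C4, and C4 carries the former H3 and the ring. It is not drawn, but at the end H3 and C4 are still held by Co3, an agostic contact.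

The forecaster saw the structures, the type of step, the method and a remark on the start, but no number. The forecaster read the start as a hydride with a full electron count, and it reasoned that no ligand needed to leave and that H3 could slide onto C4 through a simple four-centre arrangement. It judged that hydrogen moves easily, its spherical orbital bonding in many directions, and that the barrier should be low. It reasoned that the strong donor trimethylphosphine pushed density into the metal and loosened Co3-H3, while the carbon monoxide ligands withdrew density and kept the alkene ready to accept the hydride. It expected the electron-withdrawing ring oxygen to disfavour delivery to C4 a little and the bulky ring to add some strain, and it counted both against the step. It expected the open site at the end to be partly filled by an agostic contact from a nearby carbon-hydrogen bond, or by weak contact with the ring. It judged the trade of a metal-hydrogen bond and an alkene pi bond for a carbon-hydrogen bond and a metal-carbon bond to be favourable, with the lost electron count offsetting part of the gain. With a low barrier and a downhill step, the forecaster placed the saddle point early to middling, with Co3-H3 only slightly stretched and C4-H3 still long.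

Now for what the calculation found. The complex was taken as a singlet throughout. Counting starts at the starting minimum, in gas-phase electronic energy. From there the path climbs a 1.8 kcal/mol barrier to the saddle point. The path was followed from one initial conformer. For the barrier the guess stood at 9.0 kcal/mol, 7.2 kcal/mol too high. The step ends 2.8 kcal/mol below its start, and on the end minus the start the forecaster named -6.0 kcal/mol, which is 3.2 kcal/mol too low.

Look next at the hydrogen in flight. C4-H3 passes from 1.65 Å at the saddle to 1.21 Å at the end; on C4-H3 at the saddle point the forecaster named 1.70 Å, which is 0.05 Å too long. Co3-H3 moves from 1.48 Å at the start to 1.49 Å at the transition state and to 1.66 Å at the end; for Co3-H3 in the transition structure the forecast came to 1.51 Å, 0.02 Å too long. Around the metal, Co3-C4 is 2.12 Å in the transition structure, against 2.15 Å at the start and 2.15 Å at the end, and Co3-C5 moves from 2.07 Å at the saddle to 1.96 Å at the end. C4-C5 goes from 1.37 Å through 1.40 Å at the saddle point to 1.48 Å. For the ligands that stay, Co3-P1 reads 2.16 Å at the transition state, against 2.19 Å at the start and 2.12 Å at the end, and Co3-C2 moves from 1.77 Å at the start to 1.78 Å at the saddle point and to 1.81 Å at the end.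

Read the energies with these in hand. The electronic energies include no zero-point energy, while a hydrogen moves in this step. In one direction, forward or back, the barrier is near the method's error. Forms with the ligands rearranged were not computed, and no other reactive group of the molecule was tried. Just this one step of the cycle was computed. The calculation did not choose which carbon ends on cobalt; the drawing set it.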